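`c1ccc([C:1]#[N+:5][S-:8])cc1.FC(F)(F)C[C:4]#[CH:7]>>FC(F)(F)C[c:4]1[c:1](-c2ccccc2)[n:5][s:8][cH:7]1`

`c1ccc([C:1]#[N+:5][S-:8])cc1.CC(=O)OCC[C:4]#[CH:7]>>CC(=O)OCC[c:4]1[c:1](-c2ccccc2)[n:5][s:8][cH:7]1`

Each of the two reactions drawn here, read from left to right, is a 1,3-dipolar cycloaddition of a nitrile sulfide to an alkyne.

The nitrile sulfide is the same molecule in both reactions: a phenyl ring stands on C1, C1 is triple-bonded to N5, and N5 is bonded to S8, with the formal positive charge on N5 and the formal negative charge on S8. The alkyne is terminal in both reactions as well: C7 carries a hydrogen atom, and C4 carries a methylene carbon. In the trifluoromethyl member and in the acetoxymethyl member alike, two new sigma bonds form, C1-C4 and S8-C7, and no bond is drawn as breaking. C1-N5 and C4-C7, each a triple bond in the reactants, become bonds of the new ring. The one change lies on the methylene carbon attached to C4. In the trifluoromethyl member that methylene carbon bears a carbon with three fluorine atoms. In the acetoxymethyl member it bears a second methylene carbon, which is linked through oxygen to an acetyl group. The changed group therefore stands on neither reacting alkyne carbon, but directly on the atom next to C4. Each product is an isothiazole, a five-membered ring of three carbons, one nitrogen and one sulfur. In that ring, C1 keeps the phenyl ring, C7 keeps its hydrogen atom, and C4 keeps the side chain.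

Both levels use one set of geometries, optimised at B3LYP-D3(BJ)/def2-SVP; no lower barrier is named where the two lie within 1.0 kcal/mol; for either member a barrier is the height above the separated molecules; every barrier below is an electronic energy in the gas phase.

At B3LYP/def2-SVP the barrier is 16.0 kcal/mol for the trifluoromethyl member and 18.7 kcal/mol for the acetoxymethyl member; the trifluoromethyl member's is the lower by 2.7 kcal/mol.

The barriers at B3LYP-D3(BJ)/def2-SVP are 7.5 kcal/mol for the trifluoromethyl member and 7.8 kcal/mol for the acetoxymethyl member: 0.3 kcal/mol apart, and so too close to call.

Going from B3LYP/def2-SVP to B3LYP-D3(BJ)/def2-SVP, the barrier of the trifluoromethyl member moves by -8.5 kcal/mol, that of the acetoxymethyl member by -10.9 kcal/mol; the gap, the acetoxymethyl member's barrier less the trifluoromethyl member's, goes from +2.7 kcal/mol to +0.3 kcal/mol: a move of 2.4 kcal/mol.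

With 383 pairs of 291 reactions of this class counted, by size, the median move is 7.9 kcal/mol for a barrier and 0.3 kcal/mol for a gap, and eight gaps of ten move by 1.2 kcal/mol or less; taken over the 148 pairs whose gap is called at B3LYP/def2-SVP: the same order at B3LYP-D3(BJ)/def2-SVP in 94, the other order in 15, too close to call in 39; this pair is one of those counted.

When a further pair of the class is taken up, carry the gap over from B3LYP/def2-SVP to B3LYP-D3(BJ)/def2-SVP unchanged and allow 1.2 kcal/mol, which covers eight cases of ten; a single barrier is another matter: its median move, 7.9 kcal/mol, is at least twice the gap's, 0.3 kcal/mol; these numbers are on the change of level alone, not on how true either level is.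

This pair's gap moves by 2.4 kcal/mol, beyond the allowance of 1.2 kcal/mol; the pair's order, called at B3LYP/def2-SVP, comes too close to call at B3LYP-D3(BJ)/def2-SVP.

How often such an estimate holds was counted on some computed cases of the class; for further cases it may hold less often.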